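A: Start with the drawing, `CCO/[CH:1]=[CH:2]\[CH2:9][O:6][CH:7]=[CH2:8]`. C1 carries an ethoxy group and is doubly bonded to C2. C2 is bonded to the methylene C9, and C9 hangs on O6. O6 bears the vinyl group made of C7 and C8.

B: Which bonds must change to reach `CCO[C@@H:1]([CH2:8][CH:7]=[O:6])[CH:2]=[CH2:9]`?

A: C8-C1 forms and O6-C9 breaks. C7-O6 rises to a double bond, giving the aldehyde, and C9-C2 rises to a double bond. C8-C7 drops to a single bond, and C2-C1 drops to a single bond. The reacting atoms form a ring of six atoms at the transition state, in the boat shape.

B: What would one say about the energies from the structures alone?

A: The forecaster reasoned that the new carbonyl group should pull the reaction energy clearly negative. It thought that giving up the alkoxy-substituted double bond would trim that gain. For the barrier, the forecaster argued that a boat should cost extra over a chair through eclipsing along the forming and breaking bonds. It reasoned that the ethoxy group on C1 would help by donating toward the forming bond, but that its cis placement would partly offset this.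

B: Then fix the convention.

A: Throughout, energies are given in electronic energy at ωB97M-V/def2-TZVP//B3LYP-D3(BJ)/def2-SVP in the gas phase, unless something else is named, and a barrier is counted from the reactant at its lowest located minimum. For the climb to the saddle point the calculation finds a barrier in electronic energy above the reactant at its lowest located minimum at ωB97M-V/def2-TZVP//B3LYP-D3(BJ)/def2-SVP in the gas phase that comes to 37.2 kcal/mol.

B: And against the estimate?

A: On the height of the saddle point: the blind forecast of 33.0 kcal/mol for the barrier in electronic energy above the reactant at its lowest located minimum at ωB97M-V/def2-TZVP//B3LYP-D3(BJ)/def2-SVP in the gas phase came out 4.2 kcal/mol too low.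

B: Is there another starting point for the count?

A: The path's own end gives a barrier in electronic energy above the minimum at the reactant end of the path at ωB97M-V/def2-TZVP//B3LYP-D3(BJ)/def2-SVP in the gas phase that comes to 37.2 kcal/mol.

B: What do other levels give on the same geometries?

A: With the saddle point and the minima on both sides kept as optimised at B3LYP-D3(BJ)/def2-SVP, the barrier in electronic energy above the reactant at its lowest located minimum in the gas phase comes to 31.6 kcal/mol at B3LYP-D3(BJ)/def2-SVP, 36.0 kcal/mol at ωB97X-D/6-311+G(d,p), 36.8 kcal/mol at ωB97X-D/def2-TZVP and 37.2 kcal/mol at ωB97M-V/def2-TZVP. Against the geometry's own level, in electronic energy in the gas phase, the change from B3LYP-D3(BJ)/def2-SVP to ωB97X-D/6-311+G(d,p)//B3LYP-D3(BJ)/def2-SVP raises the barrier, counted from the reactant at its lowest located minimum, by 4.4 kcal/mol. Likewise, in electronic energy in the gas phase, the change from B3LYP-D3(BJ)/def2-SVP to ωB97X-D/def2-TZVP//B3LYP-D3(BJ)/def2-SVP raises the barrier, counted from the reactant at its lowest located minimum, by 5.2 kcal/mol.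

B: And from reactant to aldehyde?

A: The computed result is a -14.6 kcal/mol reaction energy in electronic energy between the separate, relaxed molecules of the two sides at ωB97M-V/def2-TZVP//B3LYP-D3(BJ)/def2-SVP in the gas phase. The blind forecast of -17.0 kcal/mol for the reaction energy in electronic energy between the separate, relaxed molecules of the two sides at ωB97M-V/def2-TZVP//B3LYP-D3(BJ)/def2-SVP in the gas phase came out 2.4 kcal/mol too low.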